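The ring of atoms in which the bonds change has to be read from the reaction as drawn: `FC(F)(F)[C:9]([CH:7]=[CH2:4])=[CH2:8].c1cncc(C[CH:5]=[O:1])c1>>FC(F)(F)[C:9]1=[CH:7][CH2:4][C@H:5](Cc2cccnc2)[O:1][CH2:8]1`. As drawn, from left to right, this step is a hetero-Diels-Alder reaction of a diene with a heterodienophile. Follow the labels around that ring. C4, C7, C9 and C8 make up the carbon chain, with the trifluoromethyl group on C9, and C5 and O1 are the carbon and the oxygen of the aldehyde. Read in order, the ring runs C4, C7, C9, C8, O1, C5, and back to C4. Two bonds form, C4-C5 and C8-O1. Around the same ring, C7-C9 rises to a double bond, C4-C7 drops to a single bond, C9-C8 drops to a single bond and C5-O1 drops to a single bond. In the calculation the transition state has this ring of six atoms and is exo.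

What has to be known before anyone quotes a barrier for this step? How high is it, counted from where, and at which level? And where does the step end?

Any height needs a convention: the setting, unless another is named: electronic energy, ωB97M-V/def2-TZVP//B3LYP-D3(BJ)/def2-SVP, the gas phase, with a barrier measured from the separated molecules. The two partners then face a 22.7 kcal/mol barrier at ωB97M-V/def2-TZVP//B3LYP-D3(BJ)/def2-SVP in the gas phase, in electronic energy, above the separated molecules.

Is the separated pair the right place to start counting? The calculation also has a complex of the two partners, a zero of its own. From there, the climb comes out as a 29.3 kcal/mol barrier at ωB97M-V/def2-TZVP//B3LYP-D3(BJ)/def2-SVP in the gas phase, in electronic energy, above the complex of the two partners. How far apart do the two zeros lie at the level that made the geometries? Counted from the complex of the two partners the barrier in electronic energy at B3LYP-D3(BJ)/def2-SVP in the gas phase is 9.6 kcal/mol higher than counted from the separated molecules. The depth of the complex is no sharp number here: in a double-zeta basis close partners borrow each other's basis functions, and that lowers both the complex and the transition state by a few kcal/mol against the separated molecules.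

That leaves the method. What does each level make of one and the same saddle point? On the geometries optimised at B3LYP-D3(BJ)/def2-SVP, the saddle point's and those of the minima on both sides, the barrier in electronic energy above the separated molecules in the gas phase comes to 17.2 kcal/mol at B3LYP-D3(BJ)/def2-SVP, 19.6 kcal/mol at M06-2X/6-31G(d), 15.3 kcal/mol at PBE0-D3(BJ)/def2-SVP and 22.7 kcal/mol at ωB97M-V/def2-TZVP. And how large is the shift for two of them, set against the geometry's own level? With B3LYP-D3(BJ)/def2-SVP as the reference, M06-2X/6-31G(d)//B3LYP-D3(BJ)/def2-SVP gives a barrier, counted from the separated molecules, that is 2.4 kcal/mol higher, in electronic energy in the gas phase. With B3LYP-D3(BJ)/def2-SVP as the reference, PBE0-D3(BJ)/def2-SVP//B3LYP-D3(BJ)/def2-SVP gives a barrier, counted from the separated molecules, that is 1.9 kcal/mol lower, in electronic energy in the gas phase.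

Where does the step lead, once the ring has closed? The closure has a reaction energy of -21.8 kcal/mol at B3LYP-D3(BJ)/def2-SVP in the gas phase, in electronic energy, between the minima at the two ends of the path. The step has a reaction energy of -24.8 kcal/mol at ωB97M-V/def2-TZVP//B3LYP-D3(BJ)/def2-SVP in the gas phase, in electronic energy, between the minima at the two ends of the path.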